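Look with me at this step on the board: `[CH2:7]=[S+:9][O-:1].C[C:8]#[C:6]c1cccnc1>>C[C:8]1=[C:6](c2cccnc2)[CH2:7][S:9][O:1]1`. The forecaster thought at once that the two ends C7 and O1 would behave very differently. The step drawn here, read from left to right, is a 1,3-dipolar cycloaddition of a sulfine (a thiocarbonyl oxide) to an alkyne. Partner A is `[CH2:7]=[S+:9][O-:1]`, which bears O1, C7 and S9, and partner B is `C[C:8]#[C:6]c1cccnc1`, which bears C6 and C8.

Now read the drawing with me. In partner A, S9 stands between C7 and O1. In partner B, C6 carries the pyridyl ring and C8 carries the methyl group. C7-C6 and O1-C8 are the two bonds that form, and the product has a ring of five atoms.

What would you make of those ends, working only from the structures? The forecaster reasoned that C7 should be the soft, nucleophilic end. It reasoned that O1 should be hard and reluctant to part with its negative charge. The forecaster mistakenly argued that the electron-poor pyridyl ring should make C6 the more electrophilic alkyne carbon, and that C8 should be slightly richer, when an acceptor ring in fact makes the far carbon, C8, the more electrophilic one. From that pairing of the ends the forecaster concluded that C7-C6 should be noticeably shorter than O1-C8 at the transition state.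

And how high should the climb be? The forecaster reasoned that bending the linear alkyne carbons should cost distortion energy, and that the sulfine should lose some delocalization. The forecaster judged that the strong bonds of the product ring and conjugation with the pyridyl ring should work against that cost. From those opposing terms the forecaster inferred a figure for the barrier. What should the transition state look like? The forecaster pictured it as central, with both new bonds partly formed.

Now turn to the calculation. Energies are given in electronic energy at ωB97M-V/def2-TZVP//B3LYP-D3(BJ)/def2-SVP in the gas phase, unless something else is named, and a barrier is counted from the complex of the two partners. For the climb itself, you get a barrier in electronic energy above the complex of the two partners at ωB97M-V/def2-TZVP//B3LYP-D3(BJ)/def2-SVP in the gas phase that comes to 28.0 kcal/mol. The blind forecast of 22.0 kcal/mol for the barrier in electronic energy above the complex of the two partners at ωB97M-V/def2-TZVP//B3LYP-D3(BJ)/def2-SVP in the gas phase was 6.0 kcal/mol too low.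

Does the path pause anywhere on the way? The path has a single stage. For the step as a whole, the calculation arrives at a reaction energy in electronic energy between the minima at the two ends of the path at ωB97M-V/def2-TZVP//B3LYP-D3(BJ)/def2-SVP in the gas phase that comes to -45.9 kcal/mol.

Let us go to the geometry of the saddle point, bond by bond. The optimised structure has C7-C6 measuring 2.21 Å at the transition state. The forecast of 2.25 Å for C7-C6 was 0.04 Å too long, which counts as a hit. Turn to the other new bond, and you find O1-C8 measuring 2.16 Å. The forecast of 2.50 Å for O1-C8 was 0.34 Å too long. In the closed ring, the calculation has C7-C6 measuring 1.52 Å at the product end of the path and O1-C8 measuring 1.36 Å.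

What moves in the saddle point's motion? The structure carries a single imaginary frequency of 451i cm-1. Of the stretching of the two forming bonds in the imaginary mode, C7-C6 makes up 64%.

Now for the electrons. Charges are IAO charges and bond orders are Wiberg bond orders in the IAO basis, at B3LYP-D3(BJ)/def2-SVP. Where has charge gone between the partners? Partner A has taken up 0.05 e of charge at the transition state, and partner B has given up 0.05 e of charge at the transition state.

Among the bonds already drawn in the partners, you can read a C6-C8 bond order of 2.37 at the transition state, a C7-S9 bond order of 1.39 and an S9-O1 bond order of 1.15. And the new bonds? The structure shows a C7-C6 bond order of 0.34 and an O1-C8 bond order of 0.29.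

How far have they come, then? C7-C6 stands at 34% of its change in bond order, and O1-C8 stands at 27% of its change in bond order. On average the two forming bonds stand at 30% of their change in bond order, with a synchronicity of 0.89 at the transition state. The blind forecast that the transition state would be central does not hold: this is an early transition state.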